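Two bonds have to break and one has to form in `CC(=O)N1[CH2:6][CH:5]=[C:4](c2ccccc2F)[CH2:7]1>>CC(=O)n1[cH:6][cH:5][c:4](-c2ccccc2F)[cH:7]1.[H][H]`: H6-C6 and C7-H7 break, and H6-H7 forms. H6 stands on C6 and H7 on C7, and both of these carbons are bonded to the ring nitrogen. The reactant is a five-membered ring with an acetyl group on its nitrogen and an ortho-fluorophenyl group on one carbon of its double bond. That carbon is C4, and its partner in the double bond is C5. C5-C4 drops to a single bond, and C6-C5 and C4-C7 gain double-bond character. No reagent stands on either side of the arrow. As drawn, from left to right, this step is a loss of dihydrogen from a five-membered ring (a 1,4-elimination across the ring).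

As someone who makes rings like this one, I have three things to ask. How high is the saddle point for taking both hydrogens off as one molecule? Where do the products lie against the reactant? And how far do those two numbers differ from one level of theory to another? The saddle point and the minima on both sides were optimised at B3LYP-D3(BJ)/def2-SVP, and each other level here is a single point on those geometries.

The setting, unless another is named: electronic energy, B3LYP-D3(BJ)/def2-SVP, the gas phase, with a barrier measured from the reactant at its lowest located minimum. For the climb to the saddle point, the calculation gives a 58.0 kcal/mol barrier above the reactant at its lowest located minimum, in electronic energy at B3LYP-D3(BJ)/def2-SVP in the gas phase. The products come out with a reaction energy that comes to 15.7 kcal/mol between the separate, relaxed molecules of the two sides, in electronic energy at B3LYP-D3(BJ)/def2-SVP in the gas phase.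

Two levels remain, and I take them one at a time. Start with M06-2X/6-311+G(d,p). The saddle point now carries a 62.3 kcal/mol barrier above the reactant at its lowest located minimum, in electronic energy at M06-2X/6-311+G(d,p)//B3LYP-D3(BJ)/def2-SVP in the gas phase. For the products, the single points yield a reaction energy that comes to 16.7 kcal/mol between the separate, relaxed molecules of the two sides, in electronic energy at M06-2X/6-311+G(d,p)//B3LYP-D3(BJ)/def2-SVP in the gas phase. In electronic energy in the gas phase, the change from B3LYP-D3(BJ)/def2-SVP to M06-2X/6-311+G(d,p)//B3LYP-D3(BJ)/def2-SVP raises the barrier, counted from the reactant at its lowest located minimum, by 4.3 kcal/mol.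

The remaining level is ωB97X-D/6-311+G(d,p). Here the saddle point carries a 62.9 kcal/mol barrier above the reactant at its lowest located minimum, in electronic energy at ωB97X-D/6-311+G(d,p)//B3LYP-D3(BJ)/def2-SVP in the gas phase. The products stand at a reaction energy that comes to 19.5 kcal/mol between the separate, relaxed molecules of the two sides, in electronic energy at ωB97X-D/6-311+G(d,p)//B3LYP-D3(BJ)/def2-SVP in the gas phase. In electronic energy in the gas phase, the change from B3LYP-D3(BJ)/def2-SVP to ωB97X-D/6-311+G(d,p)//B3LYP-D3(BJ)/def2-SVP raises the barrier, counted from the reactant at its lowest located minimum, by 4.9 kcal/mol.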